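Let us look at what sits where in `O=S(=O)(c1ccccc1)[N:7]=[N+:3]=[N-:8].CC(=O)[C:6]#[CH:1]>>CC(=O)[c:6]1[n:7](S(=O)(=O)c2ccccc2)[n:3][n:8][cH:1]1`. On the azide, N7 carries the phenylsulfonyl group, N3 stands in the middle, and N8 is the bare terminal nitrogen. On the alkyne, C6 carries the acetyl group, while C1 carries only its hydrogen. Two bonds have to form, N7-C6 and N8-C1. On the right of the arrow, the acetyl group on C6 stands next to N7, which keeps its sulfonyl group. The product holds a five-membered ring with three nitrogens and two carbons.

As drawn, from left to right, this step is a 1,3-dipolar cycloaddition of an azide to an alkyne.

What would a forecaster say from the structures alone? The forecaster reasoned that the sulfonyl group pulls electron density from the azide and lowers its frontier orbitals. The ketone should likewise lower the orbitals of the alkyne. With both partners activated, the barrier should lie below that of an unactivated azide and alkyne. For the overall energy, the forecaster reasoned that two pi bonds give way to two sigma bonds and that a ring grows out of a linear azide. It expected a strongly exothermic step, and it thought the sulfonyl group on the ring nitrogen would temper the drop only slightly.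

Now we go to the calculation. The level is ωB97M-V/def2-TZVP//B3LYP-D3(BJ)/def2-SVP in the gas phase and the energies are given in electronic energy, unless something else is named; a barrier is counted from the separated molecules. The calculation gives a barrier of 16.0 kcal/mol in electronic energy above the separated molecules at ωB97M-V/def2-TZVP//B3LYP-D3(BJ)/def2-SVP in the gas phase. The blind forecast of 14.0 kcal/mol for the barrier in electronic energy above the separated molecules at ωB97M-V/def2-TZVP//B3LYP-D3(BJ)/def2-SVP in the gas phase came out 2.0 kcal/mol too low, which counts as a hit.

Next we move the zero of the count. From the other starting point we write a barrier of 22.4 kcal/mol in electronic energy above the complex of the two partners at ωB97M-V/def2-TZVP//B3LYP-D3(BJ)/def2-SVP in the gas phase. How far apart do the two zeros lie? Counted from the complex of the two partners the barrier in electronic energy at B3LYP-D3(BJ)/def2-SVP in the gas phase is 9.7 kcal/mol higher than counted from the separated molecules. Keep basis-set superposition in mind: with a double-zeta basis, partners that sit close use each other's basis functions, so the complex and the saddle point both come out a few kcal/mol too low relative to the separated molecules.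

Now we keep the geometries as they stand and change only the method of the energy. With the saddle point and the minima on both sides kept as optimised at B3LYP-D3(BJ)/def2-SVP, the barrier in electronic energy above the separated molecules in the gas phase comes to 8.0 kcal/mol at B3LYP-D3(BJ)/def2-SVP, 7.1 kcal/mol at B3LYP-D3(BJ)/6-31G(d), 8.3 kcal/mol at PBE0-D3(BJ)/def2-SVP, 18.2 kcal/mol at ωB97X-D/def2-TZVP and 16.0 kcal/mol at ωB97M-V/def2-TZVP. We put the shifts on the board one at a time, each against the level of the geometry. In electronic energy in the gas phase, the change from B3LYP-D3(BJ)/def2-SVP to B3LYP-D3(BJ)/6-31G(d)//B3LYP-D3(BJ)/def2-SVP moves the barrier, counted from the separated molecules, by 0.9 kcal/mol, which counts as about the same. A second line goes beside it: in electronic energy in the gas phase, the change from B3LYP-D3(BJ)/def2-SVP to PBE0-D3(BJ)/def2-SVP//B3LYP-D3(BJ)/def2-SVP moves the barrier, counted from the separated molecules, by 0.3 kcal/mol, which counts as about the same. On the third line, in electronic energy in the gas phase, the change from B3LYP-D3(BJ)/def2-SVP to ωB97X-D/def2-TZVP//B3LYP-D3(BJ)/def2-SVP raises the barrier, counted from the separated molecules, by 10.2 kcal/mol.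

Last, we surround the molecules with a continuum. Acetonitrile comes up with two models: going from the gas phase to a conductor-like polarizable continuum model of acetonitrile at B3LYP-D3(BJ)/def2-SVP, in electronic energy, raises the barrier, counted from the separated molecules, by 4.0 kcal/mol, and going from the gas phase to the SMD (solvation model based on density) continuum model of acetonitrile at B3LYP-D3(BJ)/def2-SVP, in electronic energy, raises the barrier, counted from the separated molecules, by 2.9 kcal/mol. Toluene comes next: going from the gas phase to a conductor-like polarizable continuum model of toluene at B3LYP-D3(BJ)/def2-SVP, in electronic energy, raises the barrier, counted from the separated molecules, by 2.2 kcal/mol, and going from the gas phase to the SMD (solvation model based on density) continuum model of toluene at B3LYP-D3(BJ)/def2-SVP, in electronic energy, raises the barrier, counted from the separated molecules, by 1.3 kcal/mol.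

Where does the step lead? We first write a reaction energy in electronic energy between the minima at the two ends of the path at B3LYP-D3(BJ)/def2-SVP in the gas phase that comes to -58.9 kcal/mol. Next comes a reaction energy in electronic energy between the minima at the two ends of the path at ωB97M-V/def2-TZVP//B3LYP-D3(BJ)/def2-SVP in the gas phase that comes to -58.6 kcal/mol. We also note a reaction energy in electronic energy between the separate, relaxed molecules of the two sides at ωB97M-V/def2-TZVP//B3LYP-D3(BJ)/def2-SVP in the gas phase that comes to -63.9 kcal/mol. The blind forecast of -58.0 kcal/mol for the reaction energy in electronic energy between the separate, relaxed molecules of the two sides at ωB97M-V/def2-TZVP//B3LYP-D3(BJ)/def2-SVP in the gas phase came out 5.9 kcal/mol too high.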